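`COC[N+:9]([BH-:6](C)C)=[CH2:2]`

Two bonds to track by label, H6-C2 and B6-H6, in this drawing: `COC[N+:9]([BH-:6](C)C)=[CH2:2]>>COC[N:9]([B:6](C)C)[CH3:2]`. As drawn, from left to right, this step is a hydride shift from boron to carbon in the Lewis adduct of a borane and an imine. The step starts from the Lewis adduct of the borane and the imine, and the B-N bond stays; the saddle point and the path are computed here for that adduct alone, in the gas phase. On the left stands one molecule with formal charges on two neighbouring atoms: N9 is positive and B6 is negative. N9 carries the methoxymethyl group, B6, and C2, a methylene end joined to it by a double bond. B6 carries two methyl groups and H6. On the right stands a neutral molecule with no formal charge on any atom. H6-C2 is new on this side, B6-H6 is gone, and C2-N9 drops to a single bond. C2 is now a methyl group on N9, with the former H6 as its third hydrogen. B6 has three bonds on this side: two to methyl groups and one to N9. N9 is a neutral amine nitrogen with three groups: the methoxymethyl group, that methyl group and the boron.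

All energies are electronic energies in the gas phase; both levels are run on one set of geometries, from B3LYP-D3(BJ)/def2-SVP; by reaction energy is meant the difference between the reactant and the product, each at its lowest located minimum. This step's reaction energy is -36.9 kcal/mol at B3LYP-D3(BJ)/def2-SVP and -35.8 kcal/mol at B3LYP-D3(BJ)/def2-TZVP, a shift of +1.1 kcal/mol. Among the 90 steps counted for this class, the median shift is +1.3 kcal/mol, with eight of ten between +0.9 kcal/mol and +1.6 kcal/mol; this step is among those counted and lies inside that span. Given a further step of the class, the reaction energy at B3LYP-D3(BJ)/def2-TZVP is estimated as the one at B3LYP-D3(BJ)/def2-SVP plus 1.3 kcal/mol, allowing 0.4 kcal/mol, as far as that span reaches from the median; the margin is on the shift between the two levels alone, not on how accurate either level is. On this step: -36.9 kcal/mol plus 1.3 kcal/mol gives -35.6 kcal/mol; the calculation at B3LYP-D3(BJ)/def2-TZVP has -35.8 kcal/mol, a gap of 0.2 kcal/mol, inside the margin.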